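`c1csc([CH:7]=[CH2:9])n1.O=[N+]([O-])c1ccc([C:4](=[O:1])[O:10][OH:8])cc1`

C7 carries the thiazole ring, joined through the ring carbon that stands between sulfur and nitrogen, while C9 is the bare methylene end of the alkene. On the other partner O8 carries H8, O10 sits on the carbonyl carbon C4, and a nitro group stands para to C4 on the benzene ring. As drawn: `c1csc([CH:7]=[CH2:9])n1.O=[N+]([O-])c1ccc([C:4](=[O:1])[O:10][OH:8])cc1>>c1csc([C@@H:7]2[CH2:9][O:8]2)n1.O=[N+]([O-])c1ccc([C:4]([OH:1])=[O:10])cc1`. The step drawn here, read from left to right, is an epoxidation of an alkene by a peracid (the Prilezhaev reaction).

Reading the two sides, C9-O8 and C7-O8 form, so O8 ends up bridging C7 and C9. O8-O10 breaks, O8-H8 breaks and H8-O1 forms. C9-C7 drops to a single bond, C4-O1 drops to a single bond, and O10-C4 rises to a double bond.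

How high should the barrier be? The forecaster reasoned that the nitro group should pull electron density from the peroxide and make O8 more electrophilic. The forecaster argued that the thiazole ring would make the vinyl group a poorer nucleophile, and that a monosubstituted alkene would lack the electron release of extra alkyl groups. The forecaster expected the deactivated terminal alkene to outweigh the activated peracid. The barrier should then sit somewhat above that of a typical disubstituted alkene with a simple peracid. The forecaster reasoned that giving up a weak oxygen-oxygen bond and a carbon-carbon pi bond for two strong carbon-oxygen single bonds should make the step strongly exothermic.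

The setting, unless another is named: electronic energy, ωB97M-V/def2-TZVP//B3LYP-D3(BJ)/def2-SVP, the gas phase, with a barrier measured from the separated molecules. The climb to the saddle point comes out as a 22.4 kcal/mol barrier in electronic energy above the separated molecules at ωB97M-V/def2-TZVP//B3LYP-D3(BJ)/def2-SVP in the gas phase. The blind forecast of 18.0 kcal/mol for the barrier in electronic energy above the separated molecules at ωB97M-V/def2-TZVP//B3LYP-D3(BJ)/def2-SVP in the gas phase lies 4.4 kcal/mol under the calculated value.

Other kinds of energy give other figures for the same saddle point. Adding zero-point energy brings a 22.3 kcal/mol barrier in electronic energy with zero-point energy above the separated molecules at ωB97M-V/def2-TZVP//B3LYP-D3(BJ)/def2-SVP in the gas phase. Enthalpy comes next, with a 22.4 kcal/mol barrier in enthalpy above the separated molecules at ωB97M-V/def2-TZVP//B3LYP-D3(BJ)/def2-SVP in the gas phase. Free energy brings a 33.3 kcal/mol barrier in free energy (harmonic, 1 atm) above the separated molecules at ωB97M-V/def2-TZVP//B3LYP-D3(BJ)/def2-SVP in the gas phase.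

Grimme's treatment gives each vibration an entropy between that of a harmonic oscillator and that of a free rotor, closer to the rotor the softer the vibration, while zero-point energy and enthalpy stay harmonic. With that treatment the figure becomes a 35.6 kcal/mol barrier in free energy (low modes after Grimme, 1 atm) above the separated molecules at ωB97M-V/def2-TZVP//B3LYP-D3(BJ)/def2-SVP in the gas phase. The standard state is the remaining switch, and the harmonic count then gives a 31.4 kcal/mol barrier in free energy (harmonic, 1 M) above the separated molecules at ωB97M-V/def2-TZVP//B3LYP-D3(BJ)/def2-SVP in the gas phase. Its partner with Grimme's low modes is a 33.7 kcal/mol barrier in free energy (low modes after Grimme, 1 M) above the separated molecules at ωB97M-V/def2-TZVP//B3LYP-D3(BJ)/def2-SVP in the gas phase.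

All of these count from the separated molecules. The two partners can also sit together as a complex, and the count from there opens with a 30.4 kcal/mol barrier in electronic energy above the complex of the two partners at ωB97M-V/def2-TZVP//B3LYP-D3(BJ)/def2-SVP in the gas phase. Free energy from the same start gives a 29.5 kcal/mol barrier in free energy (harmonic, 1 atm) above the complex of the two partners at ωB97M-V/def2-TZVP//B3LYP-D3(BJ)/def2-SVP in the gas phase. Grimme's low modes give a 29.8 kcal/mol barrier in free energy (low modes after Grimme, 1 atm) above the complex of the two partners at ωB97M-V/def2-TZVP//B3LYP-D3(BJ)/def2-SVP in the gas phase.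

The step leads to the epoxide and the acid. The path has a reaction energy that comes to -50.8 kcal/mol in electronic energy between the minima at the two ends of the path at ωB97M-V/def2-TZVP//B3LYP-D3(BJ)/def2-SVP in the gas phase. Its geometry level has a reaction energy that comes to -49.7 kcal/mol in electronic energy between the minima at the two ends of the path at B3LYP-D3(BJ)/def2-SVP in the gas phase. The relaxed molecules show a reaction energy that comes to -49.2 kcal/mol in electronic energy between the separate, relaxed molecules of the two sides at ωB97M-V/def2-TZVP//B3LYP-D3(BJ)/def2-SVP in the gas phase. The blind forecast of -50.0 kcal/mol for the reaction energy in electronic energy between the separate, relaxed molecules of the two sides at ωB97M-V/def2-TZVP//B3LYP-D3(BJ)/def2-SVP in the gas phase lies 0.8 kcal/mol under the calculated value and counts as a hit.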